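`CC(=O)O[C:9]([CH:3]=[CH2:7])=[CH2:1].N#C/[CH:2]=[CH:8]/Cl`

The acetoxy group stands on C9, an inner carbon of the diene `[CH2:7]=[CH:3][C:9](=[CH2:1])OC(C)=O`. C9 is doubly bonded to the methylene end C1 and singly bonded to C3, and C3, which bears one hydrogen, is doubly bonded to the second methylene end, C7. The acetoxy oxygen is therefore attached directly to the carbon next to C1, while C7 has the hydrogen-bearing C3 as its neighbour. The partner `N#C/[CH:2]=[CH:8]/Cl` is a two-carbon alkene. C2 bears the cyano group and C8 bears a chlorine atom; each of these carbons also holds one hydrogen, and the cyano group and the chlorine atom stand trans across the double bond. With labels on the reacting atoms, the reaction is `CC(=O)O[C:9]([CH:3]=[CH2:7])=[CH2:1].N#C/[CH:2]=[CH:8]/Cl>>CC(=O)O[C:9]1=[CH:3][CH2:7][C@@H:8](Cl)[C@H:2](C#N)[CH2:1]1`. Two bonds form. The new bond C7-C8 joins the methylene end beside C3 to the chlorine-bearing carbon, and the new bond C1-C2 joins the methylene end beside C9 to the cyano-bearing carbon. In the same step, C3-C9 rises to a double bond, C7-C3 drops to a single bond, C9-C1 drops to a single bond and C8-C2 drops to a single bond. No bond breaks as drawn. At the transition state, the reacting atoms form a ring of six atoms, and the arrangement is endo.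

The product `CC(=O)O[C:9]1=[CH:3][CH2:7][C@@H:8](Cl)[C@H:2](C#N)[CH2:1]1` is a cyclohexene whose six ring carbons run C9, C3, C7, C8, C2, C1 and back to C9. The acetoxy group stays on C9, which now carries the ring double bond to C3. C7 and C1 are ring methylene groups. The chlorine atom remains on C8 and the cyano group on C2, and these two neighbouring ring carbons are the stereocentres of the product. As drawn, this reaction is a Diels-Alder reaction; a card of that class is counted over 49 such reactions that we have computed ourselves, each with a path that joins its two ends; all of them are computed here along the path that puts the dienophile's carbonyl, cyano or nitro group endo (under the diene, towards its two inner carbons) and places the carbon that bears it 1,3 to the diene's substituted carbon on the new ring, and pair a 2-substituted open-chain diene with an (E)-1,2-disubstituted alkene. A barrier counts from the separated molecules; all energies are electronic, at ωB97M-V/def2-TZVP//B3LYP-D3(BJ)/def2-SVP in the gas phase. On the card the middle eight tenths of the barriers run from 15.5 kcal/mol to 25.4 kcal/mol, around a median of 19.3 kcal/mol. With each member left out in turn, the median of the others misses its barrier by 3.1 kcal/mol on the mean and comes within two kcal/mol for 37% of them. This reaction's own estimate, made without it, is 19.3 kcal/mol. Its calculated barrier is 20.5 kcal/mol. Against the card's middle eight tenths this barrier lies inside the span. At 1.2 kcal/mol too low, the estimate's miss is smaller than the card's mean error of 3.1 kcal/mol. At the saddle point, C7-C8 measures 2.07 Å to 2.22 Å in eight of ten of the card's reactions, 2.15 Å by the card's estimate and 2.22 Å in the calculation; C1-C2 measures 2.24 Å to 2.47 Å in eight of ten of the card's reactions, 2.33 Å by the card's estimate and 2.30 Å in the calculation. As judged by how far its bonds have changed, the saddle point is early.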